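Two new bonds have to be made in `Brc1ccc([C:5]([CH:1]=[C:10]=[O:6])=[O:3])cc1.C[C:4]#[CH:2]>>C[c:4]1[c:10](=[O:6])[cH:1][c:5](-c2ccc(Br)cc2)[o:3][cH:2]1`: O3-C2, between a carbonyl oxygen and the terminal alkyne carbon, and C10-C4, between the central ketene carbon and the internal alkyne carbon. As drawn, from left to right, this step is a [4+2] cycloaddition of an alpha-oxoketene with an alkyne to a 4H-pyran-4-one.

The alpha-oxoketene `[O:6]=[C:10]=[CH:1][C:5](=[O:3])c1ccc(Br)cc1` contributes the chain O3, C5, C1, C10. In this chain O3 is the oxygen of a ketone carbonyl on C5, C1 is a carbon bearing one hydrogen, and C10 is the central carbon of the ketene unit, doubly bonded both to C1 and to O6. The alkyne `[CH:2]#[C:4]C` contributes C2 and C4, joined by a triple bond. C2 is the terminal carbon and carries one hydrogen; C4 is the internal carbon and carries the methyl group. The two ends of the chain, O3 and C10, bind the two alkyne carbons, O3 to C2 and C10 to C4, so a ring closes.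

Neither molecule loses an atom, and the remaining changes are changes of bond order. O3-C5 drops to a single bond. C5-C1 rises to a double bond. C1-C10 drops to a single bond. C2-C4 goes from a triple bond to a double bond. O6 stays on C10 as the carbonyl oxygen of the product.

The substituents at the reacting atoms pass through the step as they stand. C5 bears a phenyl ring with a bromine atom para to the point of attachment, and in the product this aryl group stands on the ring carbon next to O3. The methyl group on C4 stands next to the carbonyl carbon C10. The hydrogen on C2 stands next to O3, and C1 keeps its hydrogen between C10 and C5. The product `C[c:4]1[cH:2][o:3][c:5](-c2ccc(Br)cc2)[cH:1][c:10]1=[O:6]` has a six-membered ring that holds one oxygen atom. As drawn, its two ring double bonds lie at C5-C1 and C2-C4, with O3 between C5 and C2 and with C10 between C1 and C4.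

A bond's progress is the share made of its change in Wiberg bond order from end to end of the path; the energies, electronic, in the gas phase, at B3LYP-D3(BJ)/def2-SVP, count from the complex of the two partners. The step has a barrier of 21.2 kcal/mol and a reaction energy of -57.5 kcal/mol. The saddle point has O3-C2 at 2.19 Å (bond order 0.19) and C10-C4 at 2.09 Å (bond order 0.33). On the mean the two forming bonds have come 24% of their way at the saddle point; the 102 steps of its class computed alike show a median of 24%, eight of ten between 15% and 27%: this step lies inside that span. These steps split at their median reaction energy, -58.8 kcal/mol: the more downhill half has its saddle points at a median of 21%, the other half at 26%: in this class the bonds have come less far at the saddle points of the more downhill steps; this step is of the less downhill half. The 116 classes computed alike, cut in three by their median reaction energies: in the most downhill third (-107.7 kcal/mol to -31.9 kcal/mol) the classes' saddle points lie at a median of 27%, in the middle third at 40%, in the third at the uphill end (-6.0 kcal/mol to +37.8 kcal/mol) at 51%; this step's class, at -58.8 kcal/mol, is of the first third; for related steps textbooks know this direction, the more downhill the earlier the saddle point, as the Hammond postulate. Of every 100 steps of this step's class 0 have the bond in O3-C2's place further along at the saddle point, 81 the one in C10-C4's place, and in 19 the two are level or no call can be made; for this step no call can be made. Eight of ten or more of the steps of this step's class keep within 9 points of its median; allow for as much on a next step of the class; less far the more downhill that next step is.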